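Question: for the loss of water from `CC(N)CC(=O)O` to give `CC1(N)CC1=O`, say what the path looks like, where its transition state lies and how high the barrier is.

Start with the structures as drawn, in labelled form `C[CH:8](N)C[C:5](=O)[OH:9]>>C[C:8]1(N)C[C:5]1=O.[OH2:9]`. C8 is a saturated carbon that carries a methyl group, an amino group, the hydrogen H8 and a methylene group. That methylene group links C8 to C5, the carbon of the carboxylic acid group, which bears a doubly bonded oxygen and the hydroxyl oxygen O9. Four bonds change. C8-H8 breaks and C5-O9 breaks. O9-H8 forms, which makes the water molecule, and C8-C5 forms, which closes a ring of three carbons with the ketone carbon inside it. The four reacting atoms C8, H8, O9 and C5 make up a ring of four atoms at the transition state.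

What would one expect from this alone? The forecaster reasoned that the hydrogen on C8 is not acidic and would have to be handed across to an oxygen that is itself leaving C5. It reasoned that without a partner to relay the hydrogen the transfer would have to pass through a cramped arrangement within the molecule. The forecaster expected a very high barrier. The forecaster judged that the small ring with a trigonal carbon in it would make the step costly overall, so that the transition state should look like the product and lie late. On the sequence, the forecaster expected the hydrogen transfer to go first, with the bond from C5 to the hydroxyl oxygen loosening alongside it. The ring closure was expected to come only afterwards, since the forecaster thought it the most demanding motion. The forecaster concluded that the path would run in two stages through its single transition state, a hydrogen transfer and then a ring closure.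

Now follow the path from the reactant end. Two conventions are needed. On energies, unless something else is named, an energy here is an electronic energy at B3LYP-D3(BJ)/def2-SVP in the gas phase, and a barrier is counted from the minimum at the reactant end of the path. On the bonding measures, the charges are IAO charges and the bond orders are of Wiberg's kind, in the IAO basis.

The thing to look at on the way up is how the leaving hydroxyl group and the hydrogen on C8 stand. In the calculation, 24% into the stretch of the path in which the bonds change, the electronic energy at B3LYP-D3(BJ)/def2-SVP in the gas phase stands at 54.1 kcal/mol above the minimum at the reactant end of the path; C8-C5 is 2.04 Å long (bond order 0.09), O9-H8 is 1.82 Å long (0.03), C8-H8 is 1.09 Å long (0.84), C5-O9 is 1.69 Å long (0.76).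

Next comes the question of where the top lies, and the calculation finds that the transition state comes at 50% of the stretch of the path in which the bonds change. On its position: the blind forecast that the transition state would be late does not hold: judged by how far the bond changes have come, the transition state is central. There, at the transition state, C8-H8 is further along than C8-C5, and at the transition state, C5-O9 and O9-H8 are about equally far along.

How high is the top? The calculation gives a barrier of 99.0 kcal/mol in electronic energy above the minimum at the reactant end of the path at B3LYP-D3(BJ)/def2-SVP in the gas phase. A single-point energy on the same geometry gives a barrier of 100.6 kcal/mol in electronic energy above the minimum at the reactant end of the path at ωB97M-V/def2-TZVP//B3LYP-D3(BJ)/def2-SVP in the gas phase. On the height: the blind forecast of 80.0 kcal/mol for the barrier in electronic energy above the minimum at the reactant end of the path at B3LYP-D3(BJ)/def2-SVP in the gas phase came out 19.0 kcal/mol too low.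

Do the four bonds change one after the other? The calculation marks where each bond is midway: C5-O9 reaches half of its change at 43% of the stretch of the path in which the bonds change, and C8-H8 reaches half of its change at 45% of that stretch. For the two new bonds, O9-H8 reaches half of its change at 48% of that stretch, and C8-C5 reaches half of its change at 55% of that stretch. On the sequence: the blind forecast that C8-H8 would change before C8-C5 along the path has the numbers leaning in its favour: they put C8-H8 ahead, though not by enough on every measure for a firm call. On the shape of the path: the forecast that the path would run in two stages does not hold: along the path the bonds change in one stage.

What remains is the product end, where the ring and the water molecule are to be inspected. In the calculation, 100% into the stretch of the path in which the bonds change, the electronic energy at B3LYP-D3(BJ)/def2-SVP in the gas phase stands at 73.4 kcal/mol above the minimum at the reactant end of the path; C8-C5 is 1.56 Å long (bond order 0.89), O9-H8 is 0.96 Å long (0.86), C8-H8 is 2.39 Å long (0.01), C5-O9 is 2.15 Å long (0.14).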